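Notes to self on this step: `c1ccc([C:1]2=[CH:9][CH:6]=[CH:8][C@H:5]2[SiH3:4])nc1>>c1ccc([C@@:1]2([SiH3:4])[CH:5]=[CH:8][CH:6]=[CH:9]2)nc1`.

On seeing these structures, the forecaster thought that the silyl group should slide across the ring edge from C5 to C1.

As drawn, from left to right, this step is a [1,5]-sigmatropic shift of a silyl group around a cyclopentadiene ring.

In the reactant the silyl group sits on C5, the one saturated ring carbon, and the pyridyl group sits on its neighbour C1. In the product C1 carries both groups and C5 is an alkene carbon. Si4-C1 forms and Si4-C5 breaks. C5-C8 and C9-C6 rise to double bonds, while C1-C9 and C6-C8 drop to single bonds.

The forecaster reasoned that silicon is large and polarizable and should hold a bridging arrangement comfortably. It argued that the silicon-carbon bond is long and weak next to a carbon-carbon bond, so the shift should come easily. The forecaster pictured a transition state with silicon bridging C1 and C5 roughly symmetrically above one edge of the ring. Both contacts would be stretched but still unbroken. The forecaster expected the pyridyl group on C1 to raise the barrier somewhat. A quaternary centre would form at C1, and the conjugation between the pyridyl ring and the diene would be lost. That should leave the product uphill of the reactant, and the forecaster reasoned that this would push the transition state toward the product side. The forming bond to C1 should then be a little shorter than the breaking bond to C5. The forecaster concluded that the transition state would be late.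

Now the calculation, and the height of the climb comes up front. What follows is electronic energy at ωB97M-V/def2-TZVP on geometries from B3LYP-D3(BJ)/def2-SVP in the gas phase wherever nothing else is named, with each barrier counted from the reactant at its lowest located minimum. For this shift the calculation gives a 15.3 kcal/mol barrier in electronic energy above the reactant at its lowest located minimum at ωB97M-V/def2-TZVP//B3LYP-D3(BJ)/def2-SVP in the gas phase. The blind forecast of 17.0 kcal/mol for the barrier in electronic energy above the reactant at its lowest located minimum at ωB97M-V/def2-TZVP//B3LYP-D3(BJ)/def2-SVP in the gas phase lies 1.7 kcal/mol over the calculated value and counts as a hit. Across the whole step the computed energies come to a reaction energy in electronic energy between the separate, relaxed molecules of the two sides at ωB97M-V/def2-TZVP//B3LYP-D3(BJ)/def2-SVP in the gas phase that comes to 4.6 kcal/mol. The path has a single stage.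

Bond lengths next, with the breaking bond to start with. The optimised structures have an Si4-C5 distance of 1.92 Å at the reactant end of the path, and then an Si4-C5 distance of 2.18 Å at the transition state. The forecast of 2.28 Å for Si4-C5 is 0.10 Å longer than the calculated value and counts as a hit.

The forming bond ends up at an Si4-C1 distance of 1.94 Å at the product end of the path, and on the way there stands an Si4-C1 distance of 2.16 Å at the transition state. The forecast of 2.22 Å for Si4-C1 is 0.06 Å longer than the calculated value and counts as a hit. Si4-C1 at the transition state, 2.16 Å, and Si4-C5, 2.18 Å, are about the same.

Bond orders are Wiberg bond orders in the IAO basis and charges are IAO charges, at B3LYP-D3(BJ)/def2-SVP. What happens to the charges around the moving group? The migrating silicon has 0.65 e on Si4 at the reactant end of the path and then 0.69 e on Si4 at the transition state. At the carbon that gives up silicon stand -0.36 e on C5 at the reactant end of the path and then -0.25 e on C5 at the transition state. At the carbon that receives it stand -0.02 e on C1 at the reactant end of the path and then -0.11 e on C1 at the transition state.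

In the ring, the calculation has C5-C8 with a bond order of 1.37 and C9-C6 with a bond order of 1.48. The remaining pair of ring bonds has C1-C9 with a bond order of 1.28 and C6-C8 with a bond order of 1.42.

How far have the two bonds to silicon come? They stand at Si4-C1 with a bond order of 0.41 and Si4-C5 with a bond order of 0.41. Si4-C1 has covered 52% of the way to its product bond order, and Si4-C5 has covered 52% of the way to its product bond order. On average the two forming and breaking bonds stand at 52% of their change in bond order. The blind forecast that the transition state would be late does not hold: the transition state is central.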